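Let us start with what is drawn on the board. One partner is `CN(C)[NH:5]O`: N5 carries a hydroxyl group, a dimethylamino group and the hydrogen H5. The other partner is `[H]/[N:1]=[N:8]/[OH:9]`: N1 bears one hydrogen and is doubly bonded to N8, and N8 carries the hydroxyl oxygen O9 with its hydrogen H9. On the product side we have `CN(C)[NH:5]O` and `[NH2:1][N:8]=[O:9]`. So the first molecule comes back with the same constitution but a different hydrogen on N5, and the second molecule has been turned into its tautomer. Reading the changes off the drawings: N5-H9 forms, N1-H5 forms, H9-O9 breaks and N5-H5 breaks. In the drawings N8-O9 rises to a double bond and N1-N8 drops to a single bond. At the transition state the reacting atoms form a ring of six atoms.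

What would one expect from the structures alone? A forecaster who saw only these drawings reasoned that the six-membered shuttle should keep the barrier low for a hydrogen transfer. It reasoned that H9 on the hydroxyl oxygen should be the more acidic hydrogen and that N5 should be a good acceptor, so the contact between N5 and H9 would form first. The forecaster thought that N5 would then carry positive charge, that H5 would become more acidic, and that N1 would become a strong acceptor. Only then, it reasoned, would H5 leave N5 for N1. The forecaster pictured one saddle with two distinguishable stages along the path. The forecaster argued that the second transfer should be triggered by the first, so the saddle should lie roughly midway.

Now we walk the computed path, and we need our conventions before anything else. For the energies, energies are given in electronic energy at B3LYP-D3(BJ)/def2-SVP in the gas phase, unless something else is named, and a barrier is counted from the complex of the two partners. For the bonding, bond orders are Wiberg bond orders in the IAO basis and charges are IAO charges.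

We look at the reactant end, at the two hydrogens and the four bonds around them: at 1% of the stretch of the path in which the bonds change the electronic energy at B3LYP-D3(BJ)/def2-SVP in the gas phase is 1.6 kcal/mol above the complex of the two partners, with N5-H9 at 1.64 Å (bond order 0.19), N1-H5 at 2.03 Å (0.06), H9-O9 at 1.02 Å (0.67), N5-H5 at 1.03 Å (0.83).

Where does the top of the path sit? The transition state lies at 57% of the stretch of the path in which the bonds change. On that placement, the blind forecast that the transition state would be central holds: judged by how far the bond changes have come, the transition state is central.

Next we ask about the sequence of the two transfers. For the hydrogen H9, along the path H9-O9 and N5-H9 change together. For the hydrogen H5, along the path N1-H5 and N5-H5 change together. Between the two pairs, along the path N1-H5 lags behind N5-H9. The blind forecast that N5-H9 would change before N5-H5 along the path holds: along the path N5-H9 changes before N5-H5. As to how the path is divided: the forecast that the path would run in two stages does not hold: along the path the bonds change in one stage.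

Then we go to the product end and look at the same four bonds again: at 98% of the stretch of the path in which the bonds change the electronic energy at B3LYP-D3(BJ)/def2-SVP in the gas phase is 2.8 kcal/mol above the complex of the two partners, with N5-H9 at 1.03 Å (bond order 0.83), N1-H5 at 1.07 Å (0.74), H9-O9 at 1.88 Å (0.07), N5-H5 at 1.71 Å (0.15).

How high is the climb in between? The path's own top corresponds to a 13.8 kcal/mol barrier in electronic energy above the complex of the two partners at B3LYP-D3(BJ)/def2-SVP in the gas phase. On the same geometries the second method yields an 18.5 kcal/mol barrier in electronic energy above the complex of the two partners at ωB97M-V/def2-TZVP//B3LYP-D3(BJ)/def2-SVP in the gas phase. Concerning the height, the blind forecast of 13.0 kcal/mol for the barrier in electronic energy above the complex of the two partners at B3LYP-D3(BJ)/def2-SVP in the gas phase came out 0.8 kcal/mol too low, which counts as a hit.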